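The question: what do the two eliminations open to `CC[CH2:4][C:5]1([N+:9](C)(C)[O-:1])CC[CH2:2]1` look like at their transition states, and how do their barriers compare?

The drawn molecule holds a four-membered carbon ring. One ring carbon, C5, bears a propyl chain and the nitrogen N9, and it carries no hydrogen. N9 has a formal positive charge and bears two methyl groups and O1, and O1 has the formal negative charge. O1 is thus joined to C5 through N9. Two kinds of carbon attached to C5 carry hydrogen: the methylene groups of the ring and the methylene group of the propyl chain bonded directly to C5. Each path moves one such hydrogen onto O1 and breaks C5-N9. As drawn, each path forms one bond and breaks two.

Path 2 takes its hydrogen from the ring, as drawn in `CCC[C:5]1([N+:9](C)(C)[O-:1])CC[CH2:2]1>>CCC[C:5]1=[CH:2]CC1.C[N:9](C)[OH:1]`. The ring carbon C2 gives up H2: H2-C2 breaks, H2-O1 forms, C5-N9 breaks, and C2-C5 rises to a double bond. That double bond lies inside the ring of `CCC[C:5]1=[CH:2]CC1`, and the propyl chain stays on C5. The second product is `CN(C)O`.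

Path 1 takes its hydrogen from the chain, as drawn in `CC[CH2:4][C:5]1([N+:9](C)(C)[O-:1])CCC1>>CC[CH:4]=[C:5]1CCC1.C[N:9](C)[OH:1]`. The chain carbon C4 gives up H4: H4-C4 breaks, H4-O1 forms, C5-N9 breaks, and C4-C5 rises to a double bond. That double bond joins the ring to the chain in `CC[CH:4]=[C:5]1CCC1`, and C4 keeps an ethyl group. The second product is again `C[N:9](C)[OH:1]`. In both paths the ring keeps its four carbons, the methyl groups stay on N9, and the formal charges are gone from the neutral products.

The fork therefore lies in the source of the hydrogen and the place of the new double bond. Three things are open. How far have the bonds to the moving hydrogen come at each transition state? Where along each path does that transition state stand? What barrier does each path have?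

To measure progress, a definition comes in: by bond order is meant the Wiberg bond order in the IAO basis, at B3LYP-D3(BJ)/def2-SVP. Take the ring carbon. In the calculation, H2-O1 has made 46% of its change in bond order at the transition state of path 2, and H2-C2 has made 48% of its change in bond order. Set side by side, H2-C2 and H2-O1 are about equally far along at the transition state of path 2.

Now the chain carbon. Here H4-O1 has made 45% of its change in bond order at the transition state of path 1, and H4-C4 has made 46% of its change in bond order. For this pair of bonds, at the transition state of path 1, H4-C4 and H4-O1 are about equally far along.

And the place of each saddle point along its path? The transition state is central in both paths.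

Next come the heights. For all energies, what follows is electronic energy at ωB97M-V/def2-TZVP on geometries from B3LYP-D3(BJ)/def2-SVP in the gas phase, with each barrier counted from the reactant at its lowest located minimum, wherever nothing else is named. The barrier in electronic energy above the reactant at its lowest located minimum at ωB97M-V/def2-TZVP//B3LYP-D3(BJ)/def2-SVP in the gas phase on path 1, 32.1 kcal/mol, and that on path 2, 32.4 kcal/mol, are about the same. Stated as a gap, the barrier in electronic energy above the reactant at its lowest located minimum at ωB97M-V/def2-TZVP//B3LYP-D3(BJ)/def2-SVP in the gas phase of path 2 and that of path 1 lie 0.3 kcal/mol apart, which counts as about the same. On these barriers, path 1 and path 2 lie too close to name a winner.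

What sets the two transition states apart in their bonds? The two paths are about the same in the mean share of their change in bond order that the three forming and breaking bonds have made, the share of its change in bond order that C5-N9 has made and the synchronicity, all at the transition state.

The drawn products do differ, in the place of the double bond. How do the two reactions compare in energy from one side to the other? The reaction energy in electronic energy between the separate, relaxed molecules of the two sides at ωB97M-V/def2-TZVP//B3LYP-D3(BJ)/def2-SVP in the gas phase on path 1, 8.8 kcal/mol, is lower than that on path 2, 10.6 kcal/mol.

A final question: what do the two barriers look like at the level that supplied the geometries? The barrier in electronic energy above the reactant at its lowest located minimum at B3LYP-D3(BJ)/def2-SVP in the gas phase on path 1, 22.5 kcal/mol, and that on path 2, 22.4 kcal/mol, are about the same.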